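Two bonds have to be made, and two double bonds have to become single bonds, in `CC(=O)[N-:2][N+:9](C)=[CH2:5].CNC(=O)[CH:3]=[CH2:8]>>CNC(=O)[C@@H:3]1[N:2](C(C)=O)[N:9](C)[CH2:5][CH2:8]1`. The step drawn here, read from left to right, is a 1,3-dipolar cycloaddition of an azomethine imine to an alkene.

The new bonds are C5-C8 and N2-C3. In the same step, C5-N9 drops to a single bond and C8-C3 drops to a single bond.

One molecule, `[CH2:5]=[N+:9](C)[N-:2]C(C)=O`, brings a chain of three reacting atoms: N2, N9 and C5. N2 carries the formal negative charge and bears an acetyl group, whose carbonyl carbon is bonded directly to it. N9 carries the formal positive charge; it is bonded to N2, bears a methyl group and is double-bonded to C5. C5 is a methylene end with two hydrogens and nothing else on it.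

The other molecule, `[CH2:8]=[CH:3]C(=O)NC`, is an acrylamide, with C3 and C8 joined by the double bond. C8 is the terminal methylene end, with two hydrogens. C3 bears one hydrogen and the amide carbonyl carbon; the amide nitrogen carries a methyl group and one hydrogen. The pairing joins methylene end to methylene end, C5 to C8, and the negatively charged nitrogen N2 to the alkene carbon that bears the amide, C3.

The transition state of this step has the exo shape, with the acrylamide's carbonyl group s-trans to the C8-C3 double bond.

In the product, `CNC(=O)[C@H:3]1[CH2:8][CH2:5][N:9](C)[N:2]1C(C)=O`, a five-membered ring is new, running C3, N2, N9, C5, C8, with the two nitrogens next to each other. The formal charges are gone: N2 now bears the acetyl group and N9 the methyl group, each as a neutral ring nitrogen. C3 bears the amide group and one hydrogen and is a stereocentre, drawn with one configuration.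

On geometries from B3LYP-D3(BJ)/def2-SVP throughout: electronic energies in the gas phase, with barriers from the separated molecules. This step's barrier is 13.5 kcal/mol at B3LYP/def2-SVP and 2.7 kcal/mol at B3LYP-D3(BJ)/def2-SVP: it moves by -10.8 kcal/mol. Over 95 steps of the class, computed alike, that change has a median of -9.6 kcal/mol; its middle eight tenths run from -10.3 kcal/mol to -8.2 kcal/mol: this step lies under the lower end of that span. The barrier at B3LYP/def2-SVP with the class's median added came within 1.4 kcal/mol of the barrier at B3LYP-D3(BJ)/def2-SVP in eight of ten or more of these steps: allow for as much on a next step of the class. On this step itself 13.5 kcal/mol with the median added gives 3.9 kcal/mol, 1.2 kcal/mol from the 2.7 kcal/mol at B3LYP-D3(BJ)/def2-SVP: within that allowance; that allowance is the span's longer side: a step can lie beyond the nearer end of the span and within the allowance; without the median added the miss is 10.8 kcal/mol; this step is itself among the 95 steps counted.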